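I start with what is drawn. One partner is `CC(=O)[C:7]#[N+:3][O-:2]`. An acetyl group sits on C7. C7 is triply bonded to N3, which carries a formal positive charge, and O2 at the end carries the negative one. The other partner is `COC[CH:1]=[CH2:5]`. C5 is a bare methylene end. C1 bears one hydrogen and a methoxymethyl group.

The product is `COC[C@@H:1]1[O:2][N:3]=[C:7](C(C)=O)[CH2:5]1`. I read the ring round: C1, O2, N3, C7, C5, and back to C1. Five atoms. So I write down the bond changes. C7-C5 forms. O2-C1 forms. C7-N3 drops to a double bond. C5-C1 drops to a single bond. N3 and O2 stay joined, drawn single on both sides, and I leave that bond alone. The acetyl group stays on C7 and the methoxymethyl group stays on C1, which becomes a stereocentre next to the ring oxygen.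

The reacting atoms form a ring of five atoms at the transition state. That leaves me with questions. How high is the barrier? Where on the path does the transition state lie? Do the two new bonds grow together, or one after the other? In how many stages do the bonds change?

Two conventions, then I walk. On energies: barriers are counted from the complex of the two partners; unless something else is named they are given in electronic energy, in the gas phase, at B3LYP-D3(BJ)/def2-SVP. On bonds: by bond order is meant the Wiberg bond order in the IAO basis.

I begin at the reactant end and look at the two gaps that must close, carbon to carbon and oxygen to carbon. In the calculation, 4% into the stretch of the path in which the bonds change, the electronic energy at B3LYP-D3(BJ)/def2-SVP in the gas phase stands at 8.1 kcal/mol above the complex of the two partners; C7-C5 is 2.50 Å long (bond order 0.07), O2-C1 is 2.79 Å long (0.05).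

Next I want the top of the path. Where is it? The computed path says that the transition state comes at 25% of the stretch of the path in which the bonds change. By the same measure, judged by how far the bond changes have come, the transition state is early. The height there comes out as a barrier of 11.1 kcal/mol in electronic energy above the complex of the two partners at B3LYP-D3(BJ)/def2-SVP in the gas phase. A single-point energy on the same geometry gives a barrier of 13.0 kcal/mol in electronic energy above the complex of the two partners at ωB97M-V/def2-TZVP//B3LYP-D3(BJ)/def2-SVP in the gas phase.

Now I go past the top, toward the product end. I keep my eye on the same two contacts and on the energy. Here 74% into the stretch of the path in which the bonds change, the electronic energy at B3LYP-D3(BJ)/def2-SVP in the gas phase stands at 17.2 kcal/mol below the complex of the two partners; C7-C5 is 1.57 Å long (bond order 0.91), O2-C1 is 2.06 Å long (0.59).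

How many stages does this take? The answer is that along the path the bonds change in one stage.

One question is left: the order of the two new bonds. I take each bond by its own midpoint. For the carbon-carbon contact, C7-C5 reaches half of its change at 39% of the stretch of the path in which the bonds change. For the oxygen-carbon contact, O2-C1 reaches half of its change at 58% of that stretch. As for the sequence, along the path O2-C1 lags behind C7-C5.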